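`CC[N+:1](=[CH2:6])[O-:5].N#CC[N:3]=[CH2:8]`

C6-C8 and O5-N3 are the two bonds to be made in `CC[N+:1](=[CH2:6])[O-:5].N#CC[N:3]=[CH2:8]>>CC[N:1]1[CH2:6][CH2:8][N:3](CC#N)[O:5]1`. As drawn, from left to right, this step is a 1,3-dipolar cycloaddition of a nitrone to an imine. This way round is one of two ways in which these two partners could add; calculation alone does not settle which way such partners take in an experiment. The nitrone `[CH2:6]=[N+:1]([O-:5])CC` carries an ethyl group on N1, which holds the formal positive charge. N1 has a double bond to the methylene carbon C6 and a single bond to O5, and O5 holds the formal negative charge. The imine `[CH2:8]=[N:3]CC#N` has a double bond between its methylene carbon C8 and N3, and N3 carries a cyanomethyl group. Of the nitrone, C6 and O5 take up the new bonds; of the imine, C8 and N3 do. C6-N1 drops to a single bond, and C8-N3 drops to a single bond. The product `CC[N:1]1[CH2:6][CH2:8][N:3](CC#N)[O:5]1` has a new five-membered ring of N1, C6, C8, N3 and O5, with both formal charges gone. O5 now links the two nitrogens. N1 bears the ethyl group and N3 the cyanomethyl group, each with three single bonds, and C6 and C8 are ring methylene groups. One level throughout, B3LYP-D3(BJ)/def2-SVP, gas phase, geometries and harmonic frequencies included; in this class two molecules meet at the saddle point; each barrier is taken from the separated molecules. Zero-point energy is what a molecule's vibrations keep at absolute zero; a barrier takes in its change from starting point to saddle point. A correction of +1.9 kcal/mol leads from this step's barrier of 9.0 kcal/mol in electronic energy to 10.9 kcal/mol with zero-point energy. The corrections of 65 counted steps of the class have a median of +2.0 kcal/mol; four fifths lie from +1.6 kcal/mol to +2.2 kcal/mol; the step told here lies inside that range. The class's lesson for a further step: electronic barrier plus 2.0 kcal/mol for the barrier with zero-point energy; a margin of 0.4 kcal/mol covered at least four in five counted steps. 9.0 kcal/mol plus 2.0 kcal/mol makes 11.0 kcal/mol; computed: 10.9 kcal/mol; the gap, 0.1 kcal/mol, lies inside the margin.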